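Notes for later, one step only: `Cl[C:7]([CH:2]=[CH2:1])=[CH2:3].CC(C)C(=O)[CH:5]=[CH2:4]>>CC(C)C(=O)[C@H:5]1[CH2:1][CH:2]=[C:7](Cl)[CH2:3][CH2:4]1`.

The forecaster thought at once of the ketone as the group that should speed this step up. The step drawn here, read from left to right, is a Diels-Alder reaction. Partner A is `[CH2:1]=[CH:2][C:7](=[CH2:3])Cl`, which bears C1, C2, C3 and C7, and partner B is `[CH2:4]=[CH:5]C(=O)C(C)C`, which bears C4 and C5.

Reading the drawing: partner A has two carbon-carbon double bonds, C1-C2 and C7-C3, joined through C2 and C7, and the chlorine stands on C7. Partner B has the double bond C5-C4, and its isopropyl ketone stands on C5. Two bonds form, C1-C5 and C3-C4. C2-C7 rises to a double bond. C1-C2, C7-C3 and C5-C4 each drop to a single bond. The product ring has six atoms, with the chlorine still on C7 and the ketone still on C5.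

Back to the forecast. The forecaster reasoned that the ketone should draw down the empty orbital of partner B. It thought that the chlorine should matter less than the ketone. The forecaster argued that C4 should be the electron-poor end of the double bond in partner B. The forecaster reasoned that the chlorine should donate weakly toward C3 and make it the more nucleophilic end of partner A. C3 should then pair with C4, and that bond should be the shorter of the two at the transition state, while C1-C5 should stay the longer. The forecaster judged the barrier from the activation by the ketone and from a mild extra cost of the isopropyl group in the approach. The forecaster concluded that the transition state should be early, with the shape of partner A still close to that of the reactant.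

Now to the calculation, geometry to begin with. The path runs in one stage. At the saddle point the reacting atoms form a ring of six atoms, and the shape is endo, with the carbonyl group of the ketone s-cis to the double bond C5-C4.

The optimised structure has C1-C5 at 2.57 Å at the transition state. The forecast of 2.45 Å for C1-C5 was 0.12 Å too short, which counts as a hit.

The other new bond comes out as C3-C4 at 2.07 Å. The forecast of 2.15 Å for C3-C4 was 0.08 Å too long, which counts as a hit.

The two lengths to set these against are C1-C5 at 1.54 Å at the product end of the path and C3-C4 at 1.54 Å.

Next, energies. Unless something else is named, an energy here is an electronic energy at ωB97M-V/def2-TZVP on geometries from B3LYP-D3(BJ)/def2-SVP in the gas phase and a barrier is counted from the separated molecules.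

The partners pay for their shapes, and the calculation has 17.1 kcal/mol of electronic energy to distort partner A into its transition-state shape at B3LYP-D3(BJ)/def2-SVP in the gas phase. Partner B asks for 8.8 kcal/mol of electronic energy to distort partner B into its transition-state shape at B3LYP-D3(BJ)/def2-SVP in the gas phase. Against these stands an electronic interaction energy of -17.6 kcal/mol between the two distorted partners at the transition state at B3LYP-D3(BJ)/def2-SVP in the gas phase. On the orbital side, the gap from the HOMO of partner B to the LUMO of partner A at B3LYP-D3(BJ)/def2-SVP, 5.6 eV, is larger than the gap from the HOMO of partner A to the LUMO of partner B at B3LYP-D3(BJ)/def2-SVP, 5.0 eV.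

A check on the surroundings comes next. At B3LYP-D3(BJ)/def2-SVP, in electronic energy, the SMD (solvation model based on density) continuum model of acetonitrile in place of the gas phase moves the barrier, counted from the separated molecules, by 0.8 kcal/mol: the two values count as about the same.

For the step as a whole the calculation has a -48.3 kcal/mol reaction energy between the separate, relaxed molecules of the two sides, in electronic energy at ωB97M-V/def2-TZVP//B3LYP-D3(BJ)/def2-SVP in the gas phase.

Now the climb itself. Keeping the structures of the saddle point and of the minima on both sides as B3LYP-D3(BJ)/def2-SVP gave them, the barrier in electronic energy above the separated molecules in the gas phase is 8.4 kcal/mol at B3LYP-D3(BJ)/def2-SVP, 11.7 kcal/mol at B3LYP-D3(BJ)/def2-TZVP, 9.0 kcal/mol at PBE0-D3(BJ)/def2-TZVP, 12.7 kcal/mol at ωB97X-D/def2-SVP and 15.3 kcal/mol at ωB97M-V/def2-TZVP. The blind forecast of 18.5 kcal/mol for the barrier in electronic energy above the separated molecules at ωB97M-V/def2-TZVP//B3LYP-D3(BJ)/def2-SVP in the gas phase was 3.2 kcal/mol too high.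

Last, the look of the transition state. The charges are IAO charges and the bond orders are of Wiberg's kind, in the IAO basis, at B3LYP-D3(BJ)/def2-SVP. The two new bonds stand at a bond order of 0.22 for C1-C5 at the transition state and a bond order of 0.46 for C3-C4. Inside partner A the saddle point has a bond order of 1.31 for C2-C7, a bond order of 1.60 for C1-C2 and a bond order of 1.43 for C7-C3. The double bond of partner B comes in at a bond order of 1.46 for C5-C4.

C1-C5 has made 22% of its change in bond order, and C3-C4 has made 45% of its change in bond order. C3-C4 is further along than C1-C5 at the transition state. On average the two forming bonds stand at 33% of their change in bond order at the transition state. The blind forecast that the transition state would be early holds: the transition state is early.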